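`n1snc2c1c(N1[C@@H](COc3ccccc3Cl)CCC1)cc[n:1]2.[CH2:3]([Br:8])c1ccc(F)cc1`

How high is the barrier to joining N1 to C3 and taking Br8 off it?

The reaction as drawn: `n1snc2c1c(N1[C@@H](COc3ccccc3Cl)CCC1)cc[n:1]2.[CH2:3]([Br:8])c1ccc(F)cc1>>n1c2c(cc[n+:1]([CH2:3]c3ccc(cc3)F)c2ns1)N1CCC[C@@H]1COc1ccccc1Cl.[Br-:8]`. The change drawn is a displacement of halide from an alkyl halide by a pyridine-type nitrogen.

Reading the structures: N1 sits in the six-membered ring of the substrate, bonded to a ring carbon with one hydrogen and to a fusion carbon. That fusion carbon also belongs to a five-membered ring holding sulfur between two nitrogens. The carbon across the six-membered ring from N1 carries the pyrrolidine nitrogen, and the pyrrolidine has an arm ending in a chlorophenyl ether on the carbon next to that nitrogen. C3 is a methylene carbon between the fluorophenyl ring and Br8. N1-C3 forms and C3-Br8 breaks. In the product N1 bears a formal plus charge and Br8 is bromide.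

Open points: how long are the two bonds at the saddle point, how far has each changed, how straight is the N1-C3-Br8 line, and which partner gives electrons?

A convention for these notes: Wiberg bond orders and charges stem from GFN2-xTB. The reactant side has C3-Br8 measuring 1.97 Å at the reactant end, and the product side has N1-C3 measuring 1.48 Å at the path's end. The transition state shows lengths of 1.93 Å for N1-C3 and 2.60 Å for C3-Br8 at the saddle point. Its bond orders come out as an N1-C3 bond order of 0.42 and a C3-Br8 bond order of 0.37.

And the line through the three atoms? The saddle point has an angle N1-C3-Br8 of 167° in the transition state.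

Which partner gives electrons? In the calculation, the substrate has given up charge at the transition state, and the fluorobenzyl bromide has taken up charge at the saddle point.

Now the height.

A neural network potential named OrbMol v2 produced energies and geometries. For what comes next, the zero is the separate molecules, with gas-phase free energy (low modes after Grimme, 298 K, 1 atm), unless said otherwise. The calculation yields a barrier of 34.4 kcal/mol. The path was traced from one initial conformer. The potential mimics ωB97M-V/def2-TZVPD.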